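`O=[C:6]=[CH:2]Br.COC[CH:8]=[O:5]`

C2-C8 forms and C6-O5 forms: those are the two new bonds. C2-C6 drops to a single bond and C8-O5 drops to a single bond, and that is the whole list of changes. Nothing comes apart completely, so the two molecules stay whole and join into one.

Partner one is bromoketene, `O=[C:6]=[CH:2]Br`. Reading along the chain: an unlabelled oxygen double-bonded to C6, C6 double-bonded to C2, and C2 carrying the bromine and one hydrogen. C6 has no substituent of its own, just those two double bonds.

Partner two is methoxyacetaldehyde, `COC[CH:8]=[O:5]`. C8 is the aldehyde carbon, double-bonded to O5 and carrying one hydrogen. Its remaining substituent is a methoxymethyl group: a methylene attached to C8, then an ether oxygen, then a methyl. O5 carries nothing else.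

The product is `COC[C@H:8]1[C@@H:2](Br)[C:6](=O)[O:5]1`, a cyclic ester. Its ring has four atoms. Going round it: C2, C6, O5, C8, and back to C2. C6 keeps its original oxygen as a carbonyl outside the ring, and that carbonyl with O5 makes up the ester group. C2 stands between C6 and C8 and still carries its bromine and its hydrogen. C8 stands between C2 and O5 and still carries its hydrogen and the methoxymethyl group, whose methylene, ether oxygen and methyl are all unchanged. Bromine and methoxymethyl group therefore end up on neighbouring ring carbons. Note for later: C2 and C8 are both stereocentres in the product as drawn, each with its configuration written into the structure.

A card of this reaction's class is counted over 30 reactions that we have computed ourselves, each with a path that joins its two ends; each is, as drawn, a [2+2] cycloaddition of a ketene with a carbonyl compound to a beta-lactone; all of them pair a monosubstituted ketene with an aliphatic aldehyde, and have 7 to 9 non-hydrogen atoms in all. A barrier counts from the separated molecules; all energies are electronic, at ωB97M-V/def2-TZVP//B3LYP-D3(BJ)/def2-SVP in the gas phase. On the card the middle eight tenths of the barriers run from 11.7 kcal/mol to 23.1 kcal/mol, around a median of 18.2 kcal/mol. With each member left out in turn, the median of the others misses its barrier by 3.0 kcal/mol on the mean and comes within two kcal/mol for 50% of them. The card's estimate for this reaction, made without it, comes to 18.3 kcal/mol. The calculation gives a barrier of 18.2 kcal/mol. That lies inside the span of the card's middle eight tenths. The estimate is 0.1 kcal/mol too high; this miss is smaller than the card's mean error, 3.0 kcal/mol. At the saddle point, C2-C8 measures 2.32 Å to 2.46 Å in eight of ten of the card's reactions, 2.40 Å by the card's estimate and 2.30 Å in the calculation; C6-O5 measures 1.59 Å to 1.80 Å in eight of ten of the card's reactions, 1.73 Å by the card's estimate and 1.80 Å in the calculation. As judged by how far its bonds have changed, the saddle point is early.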